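`C[N:7]=[N+:9]=[N-:5].FC(F)(F)OC[C:4]#[CH:1]`

Question: how high is the barrier of this step, given that one saddle point can be quoted as several different numbers?

A methyl group sits on N7, at one end of a chain of three nitrogens. N9 stands in the middle and bears the formal positive charge, while N5, at the open end, bears the formal negative charge and no substituent. In the other molecule a triple bond joins C1 and C4. C1 carries only a hydrogen; C4 carries a methylene group, which leads through an oxygen to a trifluoromethyl group. Drawn in full, with labels, the step is `C[N:7]=[N+:9]=[N-:5].FC(F)(F)OC[C:4]#[CH:1]>>C[n:7]1[n:9][n:5][c:4](COC(F)(F)F)[cH:1]1`. Two bonds form, N7-C1 and N5-C4. N7 goes to the carbon with the hydrogen, and N5 goes to the carbon with the side chain. At the transition state the reacting atoms form a ring of five atoms.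

The step drawn here, read from left to right, is a 1,3-dipolar cycloaddition of an azide to an alkyne.

How high does this saddle point lie above the two separated molecules? And what becomes of that number as each further term of the energy comes in? The level is ωB97M-V/def2-TZVP//B3LYP-D3(BJ)/def2-SVP in the gas phase, the energies are given in electronic energy and a barrier is counted from the separated molecules, unless something else is named.

The bare electronic energy is the place to start, and the calculation finds a barrier that comes to 17.1 kcal/mol in electronic energy above the separated molecules at ωB97M-V/def2-TZVP//B3LYP-D3(BJ)/def2-SVP in the gas phase. Zero-point energy is the next term to bring in. With it, the step has a barrier that comes to 17.8 kcal/mol in electronic energy with zero-point energy above the separated molecules at ωB97M-V/def2-TZVP//B3LYP-D3(BJ)/def2-SVP in the gas phase.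

The enthalpy of activation is the enthalpy of the saddle point minus the enthalpy of the separated molecules at the same temperature. Computed for this step, it is a barrier that comes to 17.4 kcal/mol in enthalpy above the separated molecules at ωB97M-V/def2-TZVP//B3LYP-D3(BJ)/def2-SVP in the gas phase. Going from electronic energy to enthalpy at B3LYP-D3(BJ)/def2-SVP in the gas phase moves the barrier, counted from the separated molecules, by 0.3 kcal/mol: the two values count as about the same.

Free energy comes next, and two further choices enter with it: how the low modes are treated and which standard state applies. With the harmonic treatment of all modes, the step has a barrier that comes to 29.2 kcal/mol in free energy (harmonic, 1 atm) above the separated molecules at ωB97M-V/def2-TZVP//B3LYP-D3(BJ)/def2-SVP in the gas phase. Going from electronic energy to free energy (harmonic, 1 atm) at B3LYP-D3(BJ)/def2-SVP in the gas phase raises the barrier, counted from the separated molecules, by 12.1 kcal/mol.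

What happens to the free-energy barrier when the low modes are handled after Grimme? Under that treatment, the computed result is a barrier that comes to 30.3 kcal/mol in free energy (low modes after Grimme, 1 atm) above the separated molecules at ωB97M-V/def2-TZVP//B3LYP-D3(BJ)/def2-SVP in the gas phase.

The last choice is the standard state. What happens when the reference changes from a pressure to a concentration? For the harmonic treatment, the step then has a barrier that comes to 27.3 kcal/mol in free energy (harmonic, 1 M) above the separated molecules at ωB97M-V/def2-TZVP//B3LYP-D3(BJ)/def2-SVP in the gas phase. With the low modes after Grimme, the step has a barrier that comes to 28.4 kcal/mol in free energy (low modes after Grimme, 1 M) above the separated molecules at ωB97M-V/def2-TZVP//B3LYP-D3(BJ)/def2-SVP in the gas phase.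

All of these numbers describe one and the same saddle point. Where does the step lead? Beyond that saddle point lies the product `C[n:7]1[cH:1][c:4](COC(F)(F)F)[n:5][n:9]1`, with the methyl group on N7 and the side chain on C4.

The step has a reaction energy of -73.3 kcal/mol in electronic energy between the minima at the two ends of the path at B3LYP-D3(BJ)/def2-SVP in the gas phase. The step shows a reaction energy of -74.6 kcal/mol in electronic energy between the minima at the two ends of the path at ωB97M-V/def2-TZVP//B3LYP-D3(BJ)/def2-SVP in the gas phase.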